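Look at this step with me: `C[C:1](C)=[NH:6].N/[N:7]=[CH:9]\O>>C[C:1]1(C)[NH:6][CH:9](O)[N:7]1N`. What sits on the reacting atoms? C1 carries two methyl groups and a double bond to N6, and N6 carries one hydrogen. In the partner, N7 carries an amino group and a double bond to C9, while C9 carries a hydroxyl group and one hydrogen.

Which bonds change? You can read that off the two sides of the arrow. C1-N7 forms and N6-C9 forms, so two new bonds join the molecules. C1-N6 drops to a single bond, and C9-N7 drops to a single bond. At the saddle point the reacting atoms form a ring of four atoms.

Where was that saddle point found? Its geometry, like the minima on both sides, was optimised at B3LYP-D3(BJ)/def2-SVP. The other two levels here, M06-2X/def2-TZVP and ωB97M-V/def2-TZVP, are single points on those structures.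

Two questions are open for you now: how high is the barrier of this step, and how far does the number differ from level to level? For all that comes next, barriers are counted from the separated molecules; unless something else is named they are given in electronic energy, in the gas phase, at B3LYP-D3(BJ)/def2-SVP.

Take the shifts one level at a time. What does going to M06-2X/def2-TZVP do? According to the calculation, in electronic energy in the gas phase, the change from B3LYP-D3(BJ)/def2-SVP to M06-2X/def2-TZVP//B3LYP-D3(BJ)/def2-SVP raises the barrier, counted from the separated molecules, by 3.2 kcal/mol. And going to ωB97M-V/def2-TZVP? The calculation finds that, in electronic energy in the gas phase, the change from B3LYP-D3(BJ)/def2-SVP to ωB97M-V/def2-TZVP//B3LYP-D3(BJ)/def2-SVP raises the barrier, counted from the separated molecules, by 2.7 kcal/mol.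

Now you can ask for the barriers themselves. In the calculation, keeping the structures of the saddle point and of the minima on both sides as B3LYP-D3(BJ)/def2-SVP gave them, the barrier in electronic energy above the separated molecules in the gas phase is 52.9 kcal/mol at B3LYP-D3(BJ)/def2-SVP, 56.2 kcal/mol at M06-2X/def2-TZVP and 55.6 kcal/mol at ωB97M-V/def2-TZVP.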